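`Br[c:1]1[cH:8][cH:6]o[cH:4]1.O=C1C=CC(=O)[CH:9]=[C:5]1F`

Student: When a paper quotes a barrier for this cycloaddition, how far does the number depend on the level it was obtained at?

Tutor: Look at the bonds before any number. Two bonds form, C6-C5 and C4-C9. C6 and C4 are the two ring carbons beside the oxygen of the furan `Br[c:1]1[cH:8][cH:6]o[cH:4]1`, and bromine stands on C1. C5 and C9 are the two ends of one double bond of the quinone `O=C1C=CC(=O)[C:5](F)=[CH:9]1`, and C5 bears the fluorine. Inside the furan, C6-C8 drops to a single bond and C1-C4 drops to a single bond, while C8-C1 rises to a double bond. In the quinone, C5-C9 drops to a single bond. The whole change is `Br[c:1]1[cH:8][cH:6]o[cH:4]1.O=C1C=CC(=O)[CH:9]=[C:5]1F>>O=C1C=CC(=O)[C@@H:9]2[C@@H:4]3O[C@@H:6]([CH:8]=[C:1]3Br)[C@:5]12F`, and the product `O=C1C=CC(=O)[C@@:5]2(F)[C@@H:6]3[CH:8]=[C:1](Br)[C@@H:4](O3)[C@@H:9]12` keeps the oxygen as a bridge from C4 to C6. At the saddle point the reacting atoms form a ring of six atoms, and the approach is exo.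

The saddle point and the minima on both sides were optimised at B3LYP-D3(BJ)/def2-SVP in the gas phase; every other level is a single point on those geometries. How high is the barrier at the geometry's own level, and what does each of the other levels make of it? What becomes of the reaction energy?

A convention comes before the energies: energies are given in electronic energy at B3LYP-D3(BJ)/def2-SVP in the gas phase, unless something else is named, and a barrier is counted from the separated molecules. For the geometry's own level the calculation finds a barrier in electronic energy above the separated molecules at B3LYP-D3(BJ)/def2-SVP in the gas phase that comes to 13.5 kcal/mol. Beside it stands a reaction energy in electronic energy between the separate, relaxed molecules of the two sides at B3LYP-D3(BJ)/def2-SVP in the gas phase that comes to -7.3 kcal/mol.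

Now the level whose name carries no dispersion term. It yields a barrier in electronic energy above the separated molecules at B3LYP/6-31G(d)//B3LYP-D3(BJ)/def2-SVP in the gas phase that comes to 23.4 kcal/mol. As for the shift, set against B3LYP-D3(BJ)/def2-SVP, B3LYP/6-31G(d)//B3LYP-D3(BJ)/def2-SVP raises the barrier, counted from the separated molecules, by 9.9 kcal/mol, both in electronic energy in the gas phase. The product side comes with a reaction energy in electronic energy between the separate, relaxed molecules of the two sides at B3LYP/6-31G(d)//B3LYP-D3(BJ)/def2-SVP in the gas phase that comes to 0.4 kcal/mol.

Next, the name of the geometry's own level with the other basis set. Here we have a barrier in electronic energy above the separated molecules at B3LYP-D3(BJ)/def2-TZVP//B3LYP-D3(BJ)/def2-SVP in the gas phase that comes to 17.7 kcal/mol, and set against B3LYP-D3(BJ)/def2-SVP, B3LYP-D3(BJ)/def2-TZVP//B3LYP-D3(BJ)/def2-SVP raises the barrier, counted from the separated molecules, by 4.3 kcal/mol, both in electronic energy in the gas phase. For the two sides the result is a reaction energy in electronic energy between the separate, relaxed molecules of the two sides at B3LYP-D3(BJ)/def2-TZVP//B3LYP-D3(BJ)/def2-SVP in the gas phase that comes to -2.6 kcal/mol.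

That leaves one level. Its single points show a barrier in electronic energy above the separated molecules at ωB97M-V/def2-TZVP//B3LYP-D3(BJ)/def2-SVP in the gas phase that comes to 17.0 kcal/mol. With it goes a reaction energy in electronic energy between the separate, relaxed molecules of the two sides at ωB97M-V/def2-TZVP//B3LYP-D3(BJ)/def2-SVP in the gas phase that comes to -12.7 kcal/mol. For the shift, set against B3LYP-D3(BJ)/def2-SVP, ωB97M-V/def2-TZVP//B3LYP-D3(BJ)/def2-SVP raises the barrier, counted from the separated molecules, by 3.6 kcal/mol, both in electronic energy in the gas phase.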